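Student: Take `CC1[NH:8][C:3]1(O)[OH:9].C[CH:2]=[CH2:4]>>CC([NH:8][CH:2](C)[CH3:4])[C:3](O)=[O:9]`; how high is the barrier, and what does the transition state look like?

Tutor: On seeing these structures the forecaster thought of a group transfer through a ring of six atoms. Let us first read the drawing together. C3 carries two hydroxyl groups and sits in a three-membered ring with N8 and the carbon that bears a methyl group. H9 is the hydrogen of the hydroxyl group on O9. In propene, C2 bears the methyl group and C4 is the terminal carbon. Two bonds form, C4-H9 and C2-N8. Two bonds break, O9-H9 and N8-C3, and the second of these opens the three-membered ring. C3-O9 rises to a double bond, and C2-C4 drops to a single bond. The ring of reacting atoms runs through H9, O9, C3, N8, C2 and C4. To name the two molecules, partner A is `CC1[NH:8][C:3]1(O)[OH:9]`, which bears C3, H9, N8 and O9, and partner B is `[CH2:4]=[CH:2]C`, which bears C2 and C4.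

Now the reasoning toward a barrier. The forecaster reasoned that opening the three-membered ring should lower the barrier considerably against an ordinary ene reaction. It reasoned that C3 should be primed to become a carbonyl carbon. The forecaster judged the alkene to be unactivated, so the step would need a fairly organised six-centre geometry. The forecaster concluded that the barrier would lie well below that of a plain thermal ene reaction.

Next came the shape of the saddle point. The forecaster expected the step to be strongly exothermic, so the transition state should not be late. The forecaster pictured H9 stretched away from O9 and still short of a full bond to C4. It expected C2-N8 to be still long, and it guessed a definite length for each of these two forming bonds. The transition state as a whole should be central, the forecaster concluded.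

Now to the calculation: the level is M06-2X/def2-TZVP//B3LYP-D3(BJ)/def2-SVP in the gas phase and the energies are given in electronic energy, unless something else is named; a barrier is counted from the complex of the two partners. What does the change of shape cost, and how much comes back once the partners interact? In the computed energies, the 21.3 kcal/mol of electronic energy to distort partner A, the 20.2 kcal/mol of electronic energy to distort partner B and the electronic interaction energy of -17.9 kcal/mol between them add up to the barrier of 23.6 kcal/mol in electronic energy above the separated molecules at B3LYP-D3(BJ)/def2-SVP in the gas phase. Turning to the climb from the complex, one value is a 37.0 kcal/mol barrier in electronic energy above the complex of the two partners at ωB97M-V/def2-TZVP//B3LYP-D3(BJ)/def2-SVP in the gas phase. The reference value is a 37.5 kcal/mol barrier in electronic energy above the complex of the two partners at M06-2X/def2-TZVP//B3LYP-D3(BJ)/def2-SVP in the gas phase. The blind forecast of 31.0 kcal/mol for the barrier in electronic energy above the complex of the two partners at M06-2X/def2-TZVP//B3LYP-D3(BJ)/def2-SVP in the gas phase came out 6.5 kcal/mol too low. Between the two ends of the step lies a -41.4 kcal/mol reaction energy in electronic energy between the minima at the two ends of the path at M06-2X/def2-TZVP//B3LYP-D3(BJ)/def2-SVP in the gas phase.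

Let us look at the geometry next, taking the hydrogen on its way to the terminal carbon. The optimised structure has C4-H9 measuring 1.45 Å at the transition state. The forecast of 1.45 Å for C4-H9 came out exactly right, which counts as a hit. For the bond between C2 and N8, the calculation has C2-N8 measuring 1.92 Å, and the forecast of 2.05 Å for C2-N8 came out 0.13 Å too long, which counts as a hit. On the hydroxyl side, the structure sets O9-H9 measuring 0.97 Å at the reactant end of the path against O9-H9 measuring 1.17 Å at the transition state. In the three-membered ring, it sets N8-C3 measuring 1.45 Å at the reactant end of the path against N8-C3 measuring 1.53 Å at the transition state.

Lengths tell one part of the story, and electrons tell another. Bond orders are Wiberg bond orders in the IAO basis and charges are IAO charges, at B3LYP-D3(BJ)/def2-SVP. Between the molecules, partner A has given up 0.08 e of charge at the transition state, and partner B has taken up 0.08 e of charge at the transition state. Atom by atom, the computed charges set C4 with a charge of -0.31 e at the reactant end of the path against C4 with a charge of -0.53 e at the transition state. The same comparison sets N8 with a charge of -0.48 e at the reactant end of the path against N8 with a charge of -0.34 e at the transition state.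

That leaves the progress of each bond. Among the forming bonds, C4-H9 has covered 38% of the way to its product bond order, and C2-N8 has covered 48% of the way to its product bond order. Among the breaking bonds, O9-H9 has covered 41% of the way to its product bond order, and N8-C3 has covered 17% of the way to its product bond order. Across all four, on average the four forming and breaking bonds stand at 36% of their change in bond order. The blind forecast that the transition state would be central does not hold: this is an early transition state.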